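Notes to self on this step. All the forecaster could see: the structures, the bonds that change, the level and the medium. What it could not see: any number of the calculation.

The step as drawn: `[C@H]1(O[C@H](C)C[N:4](C[C@](O)(C(F)(F)F)CC(C)(C)c2c(ccc(F)c2)OC)C1)C.[CH2:8](C(NC)=O)[Cl:6]>>CNC(=O)[CH2:8][N@+:4]1(C[C@@](O)(CC(C)(C)c2cc(F)ccc2OC)C(F)(F)F)C[C@@H](C)O[C@@H](C)C1.[Cl-:6]`

The drawing shows a displacement of halide from an alkyl halide by a tertiary amine.

In the substrate N4 is the nitrogen of a six-membered ring that also holds an oxygen. Its third carbon belongs to a side chain carrying a hydroxyl group and a trifluoromethyl group. In the chloroacetamide C8 is a methylene carbon between Cl6 and the amide carbonyl. N4-C8 forms and C8-Cl6 breaks. In the product N4 carries a formal positive charge and Cl6 stands alone as chloride.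

The forecaster reasoned that two neutral partners would become a charge-separated ion pair, and it expected this to be costly. The forecaster argued that the amide carbonyl next to C8 would lower the barrier. The forecaster judged the amine a reasonably good nucleophile, but it thought the side chain on N4 would raise the cost of a fourth substituent. The forecaster thought the neighbouring trifluoromethyl group would make the hydroxyl group more acidic. It reasoned that this hydroxyl group and the amide hydrogen could stabilise the departing chloride considerably. It also reasoned that contacts between the two partners before reaction would offset part of that gain. The forecaster expected C8-Cl6 to be stretched beyond its normal length at the transition state, and it expected N4-C8 to remain longer than its final length. The forecaster concluded with one figure for the barrier and one length for each changing bond.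

Now the calculation.

A neural network potential named OrbMol v2 produced both energies and geometries.

The measure is gas-phase electronic energy, from the partners' complex, except where stated.

The reactants face a barrier of 34.6 kcal/mol. The path was traced from a single starting conformer.

The blind guess of 23.0 kcal/mol for the barrier proved 11.6 kcal/mol too low.

Next, the geometry of the saddle point. The computed structure has N4-C8-Cl6 at 170° in the transition structure.

GFN2-xTB gave charges and Wiberg bond orders.

The two changing bonds show a bond order of 0.37 for N4-C8 at the saddle and a bond order of 0.48 for C8-Cl6. On charge, the substrate has given up charge at the transition state, and the chloroacetamide has taken up charge at the saddle point.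

Now the lengths. The breaking bond comes out with a C8-Cl6 length of 1.79 Å at the reactant end and C8-Cl6 at 2.35 Å in the transition structure.

The forecast of 2.37 Å for C8-Cl6 came out 0.02 Å too long.

For the forming bond, the computed values are N4-C8 at 1.51 Å at the product end and N4-C8 at 2.03 Å at the saddle point.

The guess of 2.03 Å for N4-C8 turned out right to the printed digit. The potential stands in for ωB97M-V/def2-TZVPD.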